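`C[C:3](O)=[O:1].[H]/[N:2]=[C:6](/C)N`

Two bonds have to be made in this step: C3-N2 and O1-C6. No bond breaks outright, yet C3-O1 drops to a single bond and C6-N2 drops to a single bond. The two molecules are `C[C:3](=[O:1])O`, whose carbon C3 carries a methyl group and a hydroxy group and is doubly bonded to O1, and `[H]/[N:2]=[C:6](/C)N`, whose carbon C6 carries a methyl group and an amino group and is doubly bonded to N2. In the product `C[C@:3]1(O)[NH:2][C@@:6](C)(N)[O:1]1`, C3 is bonded to N2 and O1, and C6 is bonded to O1 and N2, so a ring closes through C3, O1, C6 and N2. C3 keeps its methyl and hydroxy groups, and C6 keeps its methyl and amino groups. The saddle point and the minima on both sides were optimised at B3LYP-D3(BJ)/def2-SVP, and at that saddle point the reacting atoms form a ring of four atoms. Every other level named here is a single point on those geometries. How high does the saddle point lie above the two separated molecules, and how far does that number differ from level to level? The level is B3LYP-D3(BJ)/def2-SVP in the gas phase and the energies are given in electronic energy, unless something else is named; a barrier is counted from the separated molecules. The calculation gives a barrier of 37.7 kcal/mol in electronic energy above the separated molecules at B3LYP-D3(BJ)/def2-SVP in the gas phase. What does the dispersion term contribute to that figure? At B3LYP-D3(BJ)/def2-SVP, in electronic energy, the D3(BJ) dispersion term lowers the barrier, counted from the separated molecules, by 5.6 kcal/mol. The single point with that term absent returns a barrier of 43.3 kcal/mol in electronic energy above the separated molecules at B3LYP/def2-SVP//B3LYP-D3(BJ)/def2-SVP in the gas phase. The remaining single point returns a barrier of 39.8 kcal/mol in electronic energy above the separated molecules at M06-2X/def2-TZVP//B3LYP-D3(BJ)/def2-SVP in the gas phase. What separates this number from the one at the level of the geometry? Set against B3LYP-D3(BJ)/def2-SVP, M06-2X/def2-TZVP//B3LYP-D3(BJ)/def2-SVP raises the barrier, counted from the separated molecules, by 2.1 kcal/mol, both in electronic energy in the gas phase.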